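Start with the drawing: `C[C@H](C(=O)O)c1ccc([C@@H:6](c2ccc(F)cc2)[N:2]2[CH2:7][CH2:5][CH2:1][C:3]([CH3:4])([CH3:8])[CH2:9]2)c(-c2ccc(C(F)(F)F)cc2)c1` You asked what moves here. At one end, a methyl group and a carboxylic acid share a carbon, and that carbon sits on a benzene ring. Straight across that ring lies C6, and on the ring carbon beside C6 hangs a further benzene ring with a trifluoromethyl group at its far end. C6 itself holds a fluorine-bearing benzene ring and N2, and N2 opens the moving part, the ring N2-C7-C5-C1-C3-C9. C3 carries the methyl groups C4 and C8, and C9 links C3 back to N2. What happens here is a piperidine ring passing out of its chair. The drawing leaves the shape of that ring open, along with the directions of C4, C8 and C6. Both geometries and energies stem from OrbMol v2, a neural network potential. Where do those groups stand at the start? The chair is the one in which C4 on C3 is axial, C8 on C3 is equatorial and C6 on N2 is equatorial. The path starts from this chair, which need not be the lower one. How far does the ring travel? A chair stands at the start and a twist-boat at the end. The ring's puckering amplitude is 0.58 Å in the chair, 0.60 Å at the transition state and 0.81 Å in the twist-boat. What does N2 do along the way? At the saddle point the angle sum at N2 comes to 330°; it is about 330° in the chair and about 335° in the twist-boat. The potential was fitted to ωB97M-V with def2-TZVPD. Now for the energy: what does the move cost? Values are gas-phase electronic energy, measured from the first minimum. The move opens with a climb of 10.5 kcal/mol to the saddle point. The barrier belongs to one starting conformer. The second minimum sits 4.9 kcal/mol above the first, leaving a return barrier of 5.6 kcal/mol. The inverted chair lies beyond this step and was left out.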